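`Fc1ccccc1[C:5]#[N+:8][S-:1].CO[C:6]#[CH:2]>>CO[c:6]1[s:1][n:8][c:5](-c2ccccc2F)[cH:2]1`

`Fc1ccccc1[C:5]#[N+:8][S-:1].c1coc([C:6]#[CH:2])n1>>Fc1ccccc1-[c:5]1[n:8][s:1][c:6](-c2ncco2)[cH:2]1`

The two reactions shown share their class: either one, taken from left to right as drawn, is a 1,3-dipolar cycloaddition of a nitrile sulfide to an alkyne.

The methoxy member and the oxazol-2-yl member start from the same nitrile sulfide. On the left-hand side of each, it is a chain of C5, N8 and S1, with a phenyl ring on C5 that carries fluorine on the ring carbon next to the point of attachment. Beside it stands a terminal alkyne, with C2 as its hydrogen-bearing end and C6 as its substituted end.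

The right-hand side of each reaction is one molecule with a five-membered ring. Round that ring the atoms run S1, N8, C5, C2, C6 and back to S1. Two bonds are new: C5-C2 forms, joining the nitrile sulfide carbon to the hydrogen-bearing end of the alkyne, and S1-C6 forms, joining sulfur to the substituted end. C5-N8 and C2-C6 are triple bonds on the left-hand side. Those triple bonds are gone on the right-hand side, where each of these atom pairs is joined by a ring bond.

The one changed group stands on C6, an atom whose bonds change. In the methoxy member it is a methoxy group, bonded to C6 through its oxygen. In the oxazol-2-yl member it is an oxazole ring, bonded to C6 through the ring carbon between its oxygen and its nitrogen. On the left-hand side, the group stands on an alkyne carbon; on the right-hand side, it stands on the ring carbon bonded to S1 and C2.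

One definition serves both members: right-hand side less left-hand side, taken between the separate, relaxed molecules of the two sides; only the level changes; the reaction energies stay electronic and in the gas phase; lower means more negative or less positive, and a lower member is named only where the two differ by more than 1.0 kcal/mol; reactants and products keep the structures optimised at B3LYP-D3(BJ)/def2-SVP, at whichever level their energy is computed.

The methoxy member's reaction energy at B3LYP-D3(BJ)/def2-SVP amounts to -87.2 kcal/mol, the oxazol-2-yl member's to -85.7 kcal/mol, so that the methoxy member lies 1.5 kcal/mol lower.

For the reaction energy at B3LYP-D3(BJ)/def2-TZVP the calculation returns -84.2 kcal/mol for the methoxy member and -82.2 kcal/mol for the oxazol-2-yl member; the methoxy member's reaction energy is the lower of the two, by 2.0 kcal/mol.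

Subtracting the methoxy member's reaction energy from the oxazol-2-yl member's gives the energy of a formal exchange: the oxazol-2-yl member's reaction forwards, the methoxy member's backwards.

Putting B3LYP-D3(BJ)/def2-TZVP in place of B3LYP-D3(BJ)/def2-SVP shifts the methoxy member's reaction energy by +3.0 kcal/mol and the oxazol-2-yl member's by +3.5 kcal/mol; the difference was +1.5 kcal/mol and becomes +2.0 kcal/mol: a change of 0.5 kcal/mol.

Within the class (363 counted pairs from 281 reactions), the median sizes are 2.7 kcal/mol for the shift of a reaction energy and 0.3 kcal/mol for the change of a difference; in eight pairs out of ten the change stays at 0.7 kcal/mol or less; 186 pairs can be ranked at B3LYP-D3(BJ)/def2-SVP, and at B3LYP-D3(BJ)/def2-TZVP the ranking is unchanged in 179, reversed in none and lost, as too close, in 7; that count includes this pair.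

In the case of one more pair from this class, the difference at B3LYP-D3(BJ)/def2-SVP serves as the estimate at B3LYP-D3(BJ)/def2-TZVP, to within 0.7 kcal/mol eight times out of ten; the ranking is kept in 179 of 186 ranked pairs; single reaction energies are shifted at least twice as much, 2.7 kcal/mol against 0.3 kcal/mol in the median; whether either level is right in itself, these counts do not say.

Carried over unchanged, this pair's difference would be off by 0.5 kcal/mol, within the 0.7 kcal/mol allowed; at B3LYP-D3(BJ)/def2-SVP as at B3LYP-D3(BJ)/def2-TZVP, the lower reaction energy belongs to the methoxy member.

How often such an estimate holds was counted on some computed cases of the class; for further cases it may hold less often.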